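In `[H]/[N:6]=[C:9](/C)[C@H:1](C)[CH:5]=O>>C[C@@:9]1([CH:5]=O)[NH:6][C@@H:1]1C`, the bonds C9-C5 and C1-N6 have to be made and the bond C1-C5 has to be broken. A class here gathers steps in which the same bonds change; in this step a carbon-carbon bond forms, a carbon-nitrogen bond forms, a carbon-carbon bond breaks and a carbon-nitrogen double bond becomes a single bond; its fellow members are steps that start from one molecule, from a public data set, recomputed here. In the steps of one class the same bonds change and the same ones share an atom; the members have at most 10 non-hydrogen atoms. The reactant is an open-chain imine that also holds an aldehyde group. N6 is the imine nitrogen: it bears one hydrogen and is double-bonded to C9. C9 bears a methyl group and is joined to C1, the stereocentre of the reactant. C1 bears a hydrogen, a methyl group and the formyl carbon C5, which carries the aldehyde oxygen and its own hydrogen. C5 and C9 share the neighbour C1, and N6 and C1 share the neighbour C9, so each new bond closes across a single atom. The formyl group shifts from C1 to C9, and C9-N6 drops to a single bond. At the saddle point the reacting atoms C1, C5, C9 and N6 form a ring of four atoms. The product is an aziridine: its new three-membered ring holds C1, C9 and N6. C9 now bears the formyl group beside its methyl group, and C1 and C9 are both stereocentres as drawn. Geometries from B3LYP-D3(BJ)/def2-SVP; on them electronic energies in the gas phase, barriers from the minimum at the reactant end of the path. This step's barrier reads 92.8 kcal/mol at B3LYP/def2-SVP and 93.2 kcal/mol at B3LYP-D3(BJ)/def2-SVP, a move by +0.4 kcal/mol. Its class, 101 steps computed alike, has a median of -0.6 kcal/mol for that change, with eight of ten from -1.7 kcal/mol to 0.0 kcal/mol: this step lies over the upper end of that span. Here the allowance outweighs the class's median move, -0.6 kcal/mol; for a next step computed alike expect the barrier at B3LYP-D3(BJ)/def2-SVP within 1.1 kcal/mol of its barrier at B3LYP/def2-SVP plus the class's median: in the class itself that held for eight of ten or more of the steps. Taken as it is, this step's barrier at B3LYP/def2-SVP misses the one at B3LYP-D3(BJ)/def2-SVP by 0.4 kcal/mol; adding the median gives 92.2 kcal/mol and leaves 1.0 kcal/mol: within the allowance; here the barrier at B3LYP/def2-SVP taken as it is lies nearer than the sum; that allowance is the span's longer side from the median: a step can lie beyond the end nearer the median and within the allowance. This step is itself among the 101 steps counted.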